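`N#CC[C:2]1=[CH:7][CH2:5][CH2:1]1>>N#CC[C:2]([CH:7]=[CH2:5])=[CH2:1]` and `N#Cc1cccc([C:2]2=[CH:7][CH2:5][CH2:1]2)c1>>N#Cc1cccc([C:2]([CH:7]=[CH2:5])=[CH2:1])c1`.

Taken from left to right as drawn, the one reaction is an electrocyclic ring opening of a cyclobutene and so is the other.

Common to both reactions are the four labelled carbon atoms C1, C2, C5 and C7 and the changes in the bonds among them. The left-hand side of each reaction is a cyclobutene, a four-membered carbon ring with one double bond. In that ring C2 is doubly bonded to C7, C7 is joined to C5, C5 to C1, and C1 back to C2. The right-hand side of each reaction is an open-chain diene. The C5-C1 bond breaks. C5-C7 rises to a double bond, C2-C1 rises to a double bond, and C7-C2 drops to a single bond. The one group changed from one member to the other stands directly on C2, an atom whose bonds change, next to C1 and C7. In the cyanomethyl member this group is a methylene carbon bearing a cyano group, with one carbon between the cyano group and C2. In the 3-cyanophenyl member it is a benzene ring bound to C2 through one ring carbon, with the cyano group in the meta position and three ring carbons between that group and C2. On the right-hand side the group stands on C2 as well, the atom that carries the double bond to C1 and the single bond to C7.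

Structures are not part of the comparison: reactants and products are the gas-phase ones in both media; only the medium changes; the reaction energies stay electronic and at B3LYP-D3(BJ)/def2-SVP; which member has the lower, that is the more negative, reaction energy is said only for differences above 1.0 kcal/mol; for both members the reaction energy is taken between the reactant and the product, each at its lowest located minimum, right-hand side less left-hand side.

In the gas phase, -10.3 kcal/mol is computed as the reaction energy of the cyanomethyl member, -5.9 kcal/mol as that of the 3-cyanophenyl member: a difference of 4.4 kcal/mol, and the cyanomethyl member lies lower.

The reaction energies in a conductor-like polarizable continuum model of acetonitrile are -10.8 kcal/mol (the cyanomethyl member) and -6.2 kcal/mol (the 3-cyanophenyl member), so that the cyanomethyl member lies 4.6 kcal/mol lower.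

The difference, the 3-cyanophenyl member's reaction energy less the cyanomethyl member's, is what a formal exchange would cost or give: the 3-cyanophenyl member's reaction forwards together with the cyanomethyl member's backwards.

The step from the gas phase to the conductor-like model of acetonitrile changes the reaction energy of the cyanomethyl member by -0.5 kcal/mol and that of the 3-cyanophenyl member by -0.3 kcal/mol; the difference was +4.4 kcal/mol and becomes +4.6 kcal/mol: a change of 0.2 kcal/mol.

The count for this class covers 177 pairs built from 120 reactions: a reaction energy shifts by 0.6 kcal/mol in the median, a difference by 0.3 kcal/mol (sizes only); eight in ten differences change by 0.7 kcal/mol at most; ranking is possible in the gas phase for 114 pairs: in the conductor-like model of acetonitrile the ranking comes out the same in 107, opposite in none, too close to call in 7; this pair is part of that count.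

Looking ahead to the next pair of this class, no correction is applied: the difference in the gas phase is taken over in the conductor-like model of acetonitrile, and eight times out of ten that misses by 0.7 kcal/mol or less; in 107 of the 114 ranked pairs the lower member stays the same; single reaction energies are shifted at least twice as much, 0.6 kcal/mol against 0.3 kcal/mol in the median; what is measured is the change of medium, not the error of the continuum model.

The rule, applied to this pair, misses by 0.2 kcal/mol, within the 0.7 kcal/mol allowed; the ranking is the same both times: the cyanomethyl member lies lower in the gas phase and in the conductor-like model of acetonitrile.

How often such an estimate holds was counted on some computed cases of the class; for further cases it may hold less often.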